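The azomethine imine `C[N+:9](=[CH2:5])[N-:1]C(=O)C(F)(F)F` has N9 between C5 and N1. N9 carries a methyl group and the formal plus charge, and it is joined by a double bond to C5, a methylene end, and by a single bond to N1. N1 carries the formal minus charge and a trifluoroacetyl group, whose carbonyl carbon stands next to it. The alkene `C[C:3](CO)=[CH2:2]` has two different ends. C2 is a methylene end with two hydrogens. C3 has no hydrogen: it carries a methyl group and a hydroxymethyl group.

Which atoms end up joined to which? The drawn product is `C[N:9]1[CH2:5][C@@:3](C)(CO)[CH2:2][N:1]1C(=O)C(F)(F)F`. Its ring is five-membered. Read round that ring, the atoms run N9, C5, C3, C2, N1, with N9 and N1 still neighbours. C5 now stands on C3, and N1 stands on C2. N9 keeps its methyl group, N1 its trifluoroacetyl group, and C3 both of its groups. The formal charges of the azomethine imine are gone.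

The step drawn here, read from left to right, is a 1,3-dipolar cycloaddition of an azomethine imine to an alkene.

Two bonds form, C5-C3 and N1-C2. C5-N9 drops to a single bond, and C3-C2 drops to a single bond.

What stays open is the path between these structures: where its transition state lies, how high it stands, and how much energy remains past it. Two conventions hold for all that comes. Unless something else is named, an energy here is an electronic energy at B3LYP-D3(BJ)/def2-SVP in the gas phase and a barrier is counted from the complex of the two partners. By bond order is meant the Wiberg bond order in the IAO basis, by charge the IAO charge.

How far apart do C5 and C3 stand, and N1 and C2? The point at 3% of the stretch of the path in which the bonds change has an electronic energy at B3LYP-D3(BJ)/def2-SVP in the gas phase of 7.5 kcal/mol above the complex of the two partners, with 2.79 Å for C5-C3 (bond order 0.06), 2.57 Å for N1-C2 (0.06).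

Where on the path does the transition state lie? 45% of the stretch of the path in which the bonds change lies before the transition state.

And how far have the two forming bonds come there? The two forming bonds have made 34% of their change in bond order at the transition state, on average: by that measure (under 40% early, over 60% late) it is early; where it lies on the way, in per cent of the stretch, is another measure. Along the path the bonds change in one stage.

How high does the transition state stand? The climb comes out as a 14.9 kcal/mol barrier in electronic energy above the complex of the two partners at B3LYP-D3(BJ)/def2-SVP in the gas phase. Beside it stands an 18.8 kcal/mol barrier in electronic energy above the complex of the two partners at ωB97M-V/def2-TZVP//B3LYP-D3(BJ)/def2-SVP in the gas phase.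

Then the bonds to look at are C5-C3 and N1-C2 once more. The point at 50% of the stretch of the path in which the bonds change has an electronic energy at B3LYP-D3(BJ)/def2-SVP in the gas phase of 14.6 kcal/mol above the complex of the two partners, with 2.12 Å for C5-C3 (bond order 0.44), 2.19 Å for N1-C2 (0.36). From the point at 50% of that stretch the energy has 46.3 kcal/mol yet to fall to the minimum at the product end of the path. The calculation gives a reaction energy of -31.7 kcal/mol in electronic energy between the minima at the two ends of the path at B3LYP-D3(BJ)/def2-SVP in the gas phase.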